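Which groups sit on the reacting atoms of `C[C:7](C)=[CH:4][CH2:2][O:5]O>>C[C:7](C)([O:5]O)[CH:4]=[CH2:2]`? Two methyl groups stand on C7 and one hydrogen on C4, while C2 bears two hydrogens and, through O5, a hydroperoxide group. The bonds that change in this step: a carbon-oxygen bond forms, a carbon-oxygen bond breaks, a carbon-carbon single bond becomes a double bond and a carbon-carbon double bond becomes a single bond; the members of its class, steps that start from one molecule, drawn from two public data sets and recomputed here, share this pattern. For the class it counts which bonds change and which of them share an atom, nothing else in the molecule; no member has more than 10 non-hydrogen atoms.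

What kind of molecule starts the step? The reactant is an open-chain allylic hydroperoxide with five carbon atoms and two oxygen atoms. Its double bond joins C7 to C4, and C2 is the methylene carbon joined to C4. The outer oxygen of the peroxide group carries the hydroxyl hydrogen.

Which bonds change, and between which atoms? C2-O5 breaks and C7-O5 forms. C7-C4 drops to a single bond and C2-C4 rises to a double bond. The peroxide group ends up at the opposite end of the three-carbon unit.

What shape do the reacting atoms take at the saddle point? There C7, C4, C2 and O5 form a ring of four atoms.

What is new in the product? It is a tertiary hydroperoxide with a terminal vinyl group: C7 now bears O5 beside its two methyl groups, and C2 is a terminal methylene carbon.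

Gas phase, electronic energies, barriers from the minimum at the reactant end of the path; the geometries come from B3LYP-D3(BJ)/def2-SVP. -1.2 kcal/mol: by so much this step's barrier moves from B3LYP/def2-SVP, 50.4 kcal/mol, to B3LYP-D3(BJ)/def2-SVP, 49.2 kcal/mol. Its class, 302 steps computed alike, has a median of -0.4 kcal/mol for that change, with eight of ten from -1.1 kcal/mol to +0.2 kcal/mol: this step lies under the lower end of that span. The class's median move is small, -0.4 kcal/mol, so it is the allowance that counts; what carries over to a next step computed alike is the barrier at B3LYP/def2-SVP plus the class's median, with an allowance of 0.7 kcal/mol, as an estimate of the barrier at B3LYP-D3(BJ)/def2-SVP: the sum lay that near in eight of ten or more of the steps counted. With nothing added this step's barriers at B3LYP/def2-SVP and at B3LYP-D3(BJ)/def2-SVP lie 1.2 kcal/mol apart; once the median is added the distance is 0.8 kcal/mol (the sum: 50.0 kcal/mol): outside the allowance. This step belongs to the 302 steps counted.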